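`COC(=O)C[C:1]#[N+:4][S-:2].C/[CH:5]=[CH:3]/C=O`

Take the bonds C1-C5, S2-C3, C1-N4 and C5-C3 in `COC(=O)C[C:1]#[N+:4][S-:2].C/[CH:5]=[CH:3]/C=O>>COC(=O)C[C:1]1=[N:4][S:2][C@@H:3](C=O)[C@@H:5]1C`: which are made, and which are broken?

As drawn, from left to right, this step is a 1,3-dipolar cycloaddition of a nitrile sulfide to an alkene.

What is new on the product side? Two bonds form, C1-C5 and S2-C3. C5-C3 drops to a single bond. C1-N4, drawn triple on the reactant side, is drawn double on the product side. Nothing in the drawing breaks outright.

What stands on each side of the arrow? The reactant side holds two molecules. One is the nitrile sulfide, a chain of C1, N4 and S2 with a formal plus charge on N4 and a formal minus charge on S2. The other is an unsaturated aldehyde whose alkene carbons are C5 and C3. The product side holds one molecule, built on a five-membered ring of one sulfur, one nitrogen and three carbon atoms. No atom of that molecule carries a formal charge.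

What sits at the reacting atoms? C1 carries a methylene group, and that group carries the methyl ester. C5 carries a methyl group and one hydrogen, and C3 carries a formyl group and one hydrogen. The drawing has the methyl group and the formyl group trans across C5-C3. In the product, C3 and C5 are both drawn as stereocentres.

A single level serves throughout, B3LYP-D3(BJ)/def2-SVP in the gas phase, for geometries and harmonic frequencies too; both reaction energies are taken between the separate, relaxed molecules of the two sides, the reactant side's energy being taken off the product side's; in this class two molecules become one.

This step's reaction energy: -44.2 kcal/mol in electronic energy, -40.1 kcal/mol with zero-point energy; the correction is +4.1 kcal/mol.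

Every vibration keeps some energy even at absolute zero, its zero-point energy; where two molecules join, part of their translation and rotation turns into new vibrations, which add to the product side's zero-point energy.

Whatever the class, over 22,029 computed steps in which two molecules become one, the largest with 28 non-hydrogen atoms, the middle one of the corrections is +4.5 kcal/mol; four in five stay between +3.4 kcal/mol and +5.6 kcal/mol; for a similar step of a class not counted here: add 4.5 kcal/mol to its electronic reaction energy; margin 1.1 kcal/mol. That count is mostly of cycloadditions, though, and a whole class of any kind can lie outside its margin.

+3.8 kcal/mol is the median correction of 792 counted steps of this one class; four in five of them lie from +3.3 kcal/mol to +4.6 kcal/mol; the step told here stands inside that range.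

On a further step of the class the estimate of the reaction energy with zero-point energy is its electronic reaction energy plus 3.8 kcal/mol, give or take 0.8 kcal/mol (how far that range reaches from its median); a margin here is on the correction alone, not on the reaction energy's own accuracy.

Worked on this step, the rule by the count of molecules gives -39.7 kcal/mol; computed: -40.1 kcal/mol; 0.4 kcal/mol apart, inside the count's margin of 1.1 kcal/mol.

The class's rule yields -44.2 kcal/mol plus 3.8 kcal/mol, that is -40.4 kcal/mol, and leaves 0.3 kcal/mol to the computed -40.1 kcal/mol: inside the class's margin of 0.8 kcal/mol; the nearer estimate is the class's. On the same geometries the more reliable ωB97M-V/def2-TZVP gives this step an electronic reaction energy of -51.4 kcal/mol.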